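I look for the bonds to make and break in `C[B:4](c1cccc(F)c1)[CH2:6][C:7]#[N:9]>>C[B:4](c1cccc(F)c1)[N:9]=[C:7]=[CH2:6]`. B4-N9 forms. B4-C6 breaks.

As drawn, from left to right, this step is a 1,3 shift of boron from carbon to nitrogen in alpha-boryl nitriles.

I read the left side. B4 carries a methyl group, a fluorophenyl group and the methylene carbon C6. C6 is joined to C7, and C7 is triply bonded to N9. Now I read the right side. B4 keeps the methyl group and the fluorophenyl group, and its third bond goes to N9. C6 is a methylene end, doubly bonded to C7. So C6-C7 rises to a double bond. C7-N9 is drawn triple on the left and double on the right. I count what the drawing gives me: one new bond to boron, one lost bond to boron. B4 has three bonds on both sides. The chain C6, C7, N9 holds three atoms, and boron ends on the other end of it.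

The drawing gives me no height. For that I need the saddle point between the two minima. I take it, and the minima on both sides, as optimised at B3LYP-D3(BJ)/def2-SVP in the gas phase. I keep these geometries. Every other level is a single point on them. The setting, unless another is named: electronic energy, B3LYP-D3(BJ)/def2-SVP, the gas phase, with a barrier measured from the reactant at its lowest located minimum.

Three questions are open. What does a change of level do to the barrier? How high is the barrier at each level? Where does the product lie against the reactant at each level?

I take the shifts now, one level at a time. In the calculation, from B3LYP-D3(BJ)/def2-SVP to B3LYP/6-31G(d)//B3LYP-D3(BJ)/def2-SVP the barrier, counted from the reactant at its lowest located minimum, rises by 1.5 kcal/mol; both barriers are in electronic energy in the gas phase. I note that and turn to the remaining level. As computed, from B3LYP-D3(BJ)/def2-SVP to M06-2X/6-31G(d)//B3LYP-D3(BJ)/def2-SVP the barrier, counted from the reactant at its lowest located minimum, falls by 2.9 kcal/mol; both barriers are in electronic energy in the gas phase.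

Next I want the barriers themselves. For this saddle point, on the geometries optimised at B3LYP-D3(BJ)/def2-SVP, the saddle point's and those of the minima on both sides, the barrier in electronic energy above the reactant at its lowest located minimum in the gas phase comes to 28.1 kcal/mol at B3LYP-D3(BJ)/def2-SVP, 29.6 kcal/mol at B3LYP/6-31G(d) and 25.2 kcal/mol at M06-2X/6-31G(d).

That leaves the product side, and I keep the same order of levels. The calculation assigns the step a -6.8 kcal/mol reaction energy at B3LYP-D3(BJ)/def2-SVP in the gas phase, in electronic energy, between the reactant and the product, each at its lowest located minimum. Next in the calculation comes a -4.5 kcal/mol reaction energy at B3LYP/6-31G(d)//B3LYP-D3(BJ)/def2-SVP in the gas phase, in electronic energy, between the reactant and the product, each at its lowest located minimum. Finally the step carries a -0.6 kcal/mol reaction energy at M06-2X/6-31G(d)//B3LYP-D3(BJ)/def2-SVP in the gas phase, in electronic energy, between the reactant and the product, each at its lowest located minimum.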